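Which numbers can be quoted as the barrier of the step below, and from where does each one count?

In `CC(C)/[CH:1]=[S+:3]/[O-:5]` an isopropyl group sits on C1, C1 is doubly bonded to S3, and S3 carries O5 with its negative charge. In `C/[CH:8]=[CH:4]/C(F)(F)F` a methyl group sits on C8 and a trifluoromethyl group sits on C4. The whole step reads `CC(C)/[CH:1]=[S+:3]/[O-:5].C/[CH:8]=[CH:4]/C(F)(F)F>>CC(C)[C@H:1]1[S:3][O:5][C@H:4](C(F)(F)F)[C@H:8]1C`. The step drawn here, read from left to right, is a 1,3-dipolar cycloaddition of a sulfine (a thiocarbonyl oxide) to an alkene. The new bonds C1-C8 and O5-C4 form, while C1-S3 and C8-C4 each drop to a single bond. The product is a ring of five atoms.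

The forecaster reasoned that the trifluoromethyl group would lower the alkene's empty orbital and speed the addition. It expected the branched isopropyl group and the disubstituted alkene to encumber both termini and raise the barrier again. For the whole step the forecaster reasoned that trading two pi bonds for two sigma bonds should be strongly favourable. It expected the loss of the sulfine's carbon-sulfur pi bond to cost little. It also expected the ring and the weak sulfur-oxygen single bond of the product to take back part of the gain. The forecaster concluded that the step should run clearly downhill.

One convention comes before any figure: barriers are counted from the separated molecules; unless something else is named they are given in electronic energy, in the gas phase, at ωB97M-V/def2-TZVP//B3LYP-D3(BJ)/def2-SVP. The calculation gives a barrier in electronic energy above the separated molecules at ωB97M-V/def2-TZVP//B3LYP-D3(BJ)/def2-SVP in the gas phase that comes to 21.7 kcal/mol. The blind forecast of 17.0 kcal/mol for the barrier in electronic energy above the separated molecules at ωB97M-V/def2-TZVP//B3LYP-D3(BJ)/def2-SVP in the gas phase came out 4.7 kcal/mol too low.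

The two partners also form a complex. The saddle point then has a barrier in electronic energy above the complex of the two partners at ωB97M-V/def2-TZVP//B3LYP-D3(BJ)/def2-SVP in the gas phase that comes to 27.0 kcal/mol. The two zeros can also be set side by side at the level of the geometries. Counted from the complex of the two partners the barrier in electronic energy at B3LYP-D3(BJ)/def2-SVP in the gas phase is 9.5 kcal/mol higher than counted from the separated molecules. Keep basis-set superposition in mind: with a double-zeta basis, partners that sit close use each other's basis functions, so the complex and the saddle point both come out a few kcal/mol too low relative to the separated molecules.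

The next question is the level of theory, with the geometries held fixed. The barrier in electronic energy above the separated molecules in the gas phase, always with the saddle point and the minima on both sides as optimised at B3LYP-D3(BJ)/def2-SVP, comes to 9.6 kcal/mol at B3LYP-D3(BJ)/def2-SVP, 21.0 kcal/mol at B3LYP/6-31G(d), 12.2 kcal/mol at M06-2X/6-31G(d), 14.5 kcal/mol at ωB97X-D/def2-SVP and 21.7 kcal/mol at ωB97M-V/def2-TZVP. Each shift is taken against the geometries' own level. Set against B3LYP-D3(BJ)/def2-SVP, B3LYP/6-31G(d)//B3LYP-D3(BJ)/def2-SVP raises the barrier, counted from the separated molecules, by 11.4 kcal/mol, both in electronic energy in the gas phase. Set against B3LYP-D3(BJ)/def2-SVP, M06-2X/6-31G(d)//B3LYP-D3(BJ)/def2-SVP raises the barrier, counted from the separated molecules, by 2.6 kcal/mol, both in electronic energy in the gas phase. Set against B3LYP-D3(BJ)/def2-SVP, ωB97X-D/def2-SVP//B3LYP-D3(BJ)/def2-SVP raises the barrier, counted from the separated molecules, by 4.9 kcal/mol, both in electronic energy in the gas phase.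

That leaves the end of the path, where the step leads to the ring. The two minima give a reaction energy in electronic energy between the minima at the two ends of the path at B3LYP-D3(BJ)/def2-SVP in the gas phase that comes to -30.0 kcal/mol. A second value is a reaction energy in electronic energy between the minima at the two ends of the path at ωB97M-V/def2-TZVP//B3LYP-D3(BJ)/def2-SVP in the gas phase that comes to -25.4 kcal/mol. The separate molecules give a reaction energy in electronic energy between the separate, relaxed molecules of the two sides at ωB97M-V/def2-TZVP//B3LYP-D3(BJ)/def2-SVP in the gas phase that comes to -33.4 kcal/mol. The blind forecast of -30.0 kcal/mol for the reaction energy in electronic energy between the separate, relaxed molecules of the two sides at ωB97M-V/def2-TZVP//B3LYP-D3(BJ)/def2-SVP in the gas phase came out 3.4 kcal/mol too high.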